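Student: If I know the median barrier of a class of reactions, how close does that bring me to the barrier of one particular member?

Tutor: How far can a class's median stand in for one of its members? A good way to find out is to take one reaction, look at it closely, and then set the class beside it.

Begin with the drawings. The reactant is `Cc1c[n:8][cH:6]o1`, a ring of five atoms that holds one oxygen and one nitrogen and carries a methyl group. Between the oxygen and the nitrogen N8 sits the carbon C6, and C6 carries the hydrogen H6. The product is `Cc1c[nH:8][c-:6][o+]1`. The ring and the methyl group are still there, but the former H6 now sits on N8, C6 is drawn with a negative formal charge and the oxygen with a positive one. With labels the change reads `Cc1c[n:8][cH:6]o1>>Cc1c[nH:8][c-:6][o+]1`. Two bonds are involved: C6-H6 breaks, and N8-H6 forms. C6 and N8 are direct neighbours, so the hydrogen passes from one atom to the next one, and the reacting atoms C6, H6 and N8 close a ring of three atoms at the transition state.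

How high is the climb for such a shift? A word on conventions is needed here: barriers are counted from the minimum at the reactant end of the path; unless something else is named they are given in electronic energy, in the gas phase, at ωB97M-V/def2-TZVP//B3LYP-D3(BJ)/def2-SVP. For this reaction the computation yields a 71.9 kcal/mol barrier in electronic energy above the minimum at the reactant end of the path at ωB97M-V/def2-TZVP//B3LYP-D3(BJ)/def2-SVP in the gas phase. Where does the path end? The product side comes with a reaction energy of 28.4 kcal/mol in electronic energy between the minima at the two ends of the path at ωB97M-V/def2-TZVP//B3LYP-D3(BJ)/def2-SVP in the gas phase.

Now the class. What holds its members together, and over which reactions are its numbers counted?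

What makes these reactions one class: N8-H6 forms, and C6-H6 breaks; one reactant molecule; the data set of Grambow, Pattanaik and Green, computed anew at B3LYP-D3(BJ)/def2-SVP. Nothing else is shared by rule. The numbers of the class are counted over 52 of the reactions of this class from the data set of Grambow, Pattanaik and Green that we have computed anew, drawn by lot, each with a path of our own that joins its two ends.

Over these reactions one finds a median barrier of the class of 75.6 kcal/mol in electronic energy above the minimum at the reactant end of the path. Toward the upper end of the spread stands a 90th-percentile barrier of the class of 88.3 kcal/mol.

What does the card say for our reaction when our reaction is taken out of the count? Here the class card's estimate of 75.8 kcal/mol for the barrier in electronic energy above the minimum at the reactant end of the path at ωB97M-V/def2-TZVP//B3LYP-D3(BJ)/def2-SVP in the gas phase, made without this reaction, came out 3.9 kcal/mol too high. How good is this way of estimating across the class? Its record is a mean absolute error of 8.9 kcal/mol for the card's own estimate of the barrier in electronic energy (the median of the other members), each member left out in turn. As a count, for 10% of the members the left-out estimate lies within two kcal/mol of the calculated barrier.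

The same game can be played with the geometry of the saddle point. For the breaking bond, the class shows a median C6-H6 length of 1.39 Å at the transition states of the class and a 10th-percentile C6-H6 length of 1.35 Å. For the forming bond it shows a 90th-percentile N8-H6 length of 1.25 Å. What do the estimates for our reaction look like? For the breaking bond, the class card's estimate of 1.39 Å for C6-H6 at the transition state, made without this reaction, came out 0.08 Å too long. For the forming bond, the class card's estimate of 1.18 Å for N8-H6 at the transition state, made without this reaction, came out 0.08 Å too short. The optimised saddle point itself has lengths of 1.26 Å for N8-H6 and 1.31 Å for C6-H6 at the transition state.

How far has either bond come at that point? To speak of that we need a yardstick: the bond orders are of Wiberg's kind, in the IAO basis, at B3LYP-D3(BJ)/def2-SVP. By that yardstick, at the transition state, C6-H6 and N8-H6 are about equally far along. As for its place along the path, the transition state is central.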